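Start with the bonds that have to be made and broken in this reaction: `C[C@H:1]1[CH:2]=[C:3](c2ccco2)[CH2:6][N:4]=[N:8]1>>C/[CH:1]=[CH:2]/[C:3](c1ccco1)=[CH2:6].[N:4]#[N:8]`. Which ones go? C1-N8 breaks and C6-N4 breaks, two bonds in all. And which new link appears between atoms that were apart? None does, and that is worth noticing at once. Now, what is each molecule? The reactant, `C[C@H]1C=C(c2ccco2)CN=N1`, is a six-membered ring holding two neighbouring nitrogen atoms joined by a double bond, and it has one carbon-carbon double bond as well. On the right you have two molecules: `C=C(/C=C/C)c1ccco1`, an open chain with two carbon-carbon double bonds, and `N#N`, dinitrogen.

As drawn, from left to right, this step is a retro-Diels-Alder loss of dinitrogen from a 3,6-dihydropyridazine to a diene.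

What happens to the other bonds? Walk round the ring with me. C1 is joined to C2, C2 to C3, C3 to C6, C6 to N4, N4 to N8, and N8 back to C1. Cut C1-N8 and C6-N4 and you are left with two fragments: a chain of four carbons running C1, C2, C3, C6, and the pair N4 and N8. Now compare the drawings on the two sides. C2-C3 drops to a single bond. C1-C2 rises to a double bond. C3-C6 rises to a double bond. N4-N8 rises to a triple bond. So the carbon-carbon double bond of the ring sits in the middle of the chain on the left, and the right side has one at each end of that middle bond.

What does this particular reactant carry at the reacting atoms? C1 bears a methyl group and one hydrogen, and it is a stereocentre as drawn. In the diene, C1 is a double-bond carbon and the stereocentre is gone. C2 bears one hydrogen. C3 bears a furan ring and no hydrogen, and none of the furan bonds changes between the two drawings. C6 is a methylene carbon with two hydrogens and no other group. N4 and N8 carry no hydrogen and no group at all. Where do the groups stand relative to the breaking bonds? The methyl group stands on C1, one end of C1-N8. The furan ring stands on C3, the neighbour of C6, which is one end of C6-N4.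

A bond's progress is the share made of its change in Wiberg bond order from end to end of the path; the energies, electronic, in the gas phase, at B3LYP-D3(BJ)/def2-SVP, count from the minimum at the reactant end of the path. The step has a barrier of 9.0 kcal/mol and a reaction energy of -31.5 kcal/mol. The saddle point in numbers: C1-N8 1.90 Å (bond order 0.53) and C6-N4 1.75 Å (bond order 0.65). At the saddle point the two breaking bonds have come 38% of their way on the mean; its class, 274 steps computed alike, has a median of 38%, with eight of ten from 35% to 41%: this step lies inside that span. Up to a reaction energy of -31.5 kcal/mol, their median, these steps make up the more downhill half, with saddle points at a median of 38%; the other half at 39%: within a point of each other: in this class the two halves do not part; this step is of the more downhill half. Three classes, computed alike and ordered by their median reaction energies, each with that median and, behind it, the median of how far the bonds have come at its saddle points: this step's class, 274 steps: -31.5 kcal/mol, 38%; a four-electron ring opening of a 2H-oxete, 209 steps: -27.6 kcal/mol, 48%; an ester pyrolysis (syn elimination of an acid from a carboxylic or carbonic ester), 54 steps: +9.6 kcal/mol, 53%. In this step's class the bonds have come within 3 points of the class's median in eight of ten or more of the steps: so much to allow for on a next step of the class.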